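`C[C:6](C)=[S+:1][O-:5].C[C:8]#[C:2]C1OCCO1`

Start with what you can see in the drawing. C6 carries two methyl groups and is double-bonded to S1, which carries O5. Across the triple bond, C8 carries a methyl group and C2 carries a five-membered ring holding two oxygens. Here is the step as drawn: `C[C:6](C)=[S+:1][O-:5].C[C:8]#[C:2]C1OCCO1>>C[C:6]1(C)[S:1][O:5][C:8](C)=[C:2]1C1OCCO1`. As drawn, from left to right, this step is a 1,3-dipolar cycloaddition of a sulfine (a thiocarbonyl oxide) to an alkyne.

Which bonds must change? Two bonds form, C6-C2 and O5-C8. C6-S1 drops to a single bond, and C2-C8 drops to a double bond. The drawn product holds a new five-membered ring.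

What would you expect from these structures? The forecaster reasoned that the sulfine would be a dipole of limited strength, with its charge spread over sulfur and oxygen. The forecaster thought the two methyl groups on C6 would hamper the incoming alkyne. The forecaster assumed that the methyl and acetal groups would neither lower nor raise the frontier orbitals of the alkyne to any great degree. It expected a further cost for bending the linear alkyne. The forecaster concluded that the barrier should be somewhat above that of a well-matched pair of partners. For the whole step, the forecaster reasoned that two new sigma bonds should outweigh a weak carbon-sulfur pi bond and one alkyne pi bond. It expected the sulfur-oxygen single bond left in the ring to be weak. The forecaster expected the step to run clearly downhill.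

So how high is the barrier? The level is ωB97M-V/def2-TZVP//B3LYP-D3(BJ)/def2-SVP in the gas phase and the energies are given in electronic energy, unless something else is named; a barrier is counted from the separated molecules. The calculation gives a 20.9 kcal/mol barrier in electronic energy above the separated molecules at ωB97M-V/def2-TZVP//B3LYP-D3(BJ)/def2-SVP in the gas phase. On that height, the blind forecast of 25.0 kcal/mol for the barrier in electronic energy above the separated molecules at ωB97M-V/def2-TZVP//B3LYP-D3(BJ)/def2-SVP in the gas phase came out 4.1 kcal/mol too high.

That is the bare electronic figure. Zero-point energy is the vibrational energy that a molecule keeps even at absolute zero. Include it and you reach a 22.3 kcal/mol barrier in electronic energy with zero-point energy above the separated molecules at ωB97M-V/def2-TZVP//B3LYP-D3(BJ)/def2-SVP in the gas phase. Enthalpy brings a 21.4 kcal/mol barrier in enthalpy above the separated molecules at ωB97M-V/def2-TZVP//B3LYP-D3(BJ)/def2-SVP in the gas phase. Go on to free energy and you find a 37.7 kcal/mol barrier in free energy (harmonic, 1 atm) above the separated molecules at ωB97M-V/def2-TZVP//B3LYP-D3(BJ)/def2-SVP in the gas phase. A separate handling of the low modes leaves you with a 37.2 kcal/mol barrier in free energy (low modes after Grimme, 1 atm) above the separated molecules at ωB97M-V/def2-TZVP//B3LYP-D3(BJ)/def2-SVP in the gas phase. The standard state is the last choice, and here you meet a 35.8 kcal/mol barrier in free energy (harmonic, 1 M) above the separated molecules at ωB97M-V/def2-TZVP//B3LYP-D3(BJ)/def2-SVP in the gas phase. Make both choices and you have a 35.3 kcal/mol barrier in free energy (low modes after Grimme, 1 M) above the separated molecules at ωB97M-V/def2-TZVP//B3LYP-D3(BJ)/def2-SVP in the gas phase.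

Now keep the geometries and change the level. The barrier in electronic energy above the separated molecules in the gas phase, always with the saddle point and the minima on both sides as optimised at B3LYP-D3(BJ)/def2-SVP, comes to 10.2 kcal/mol at B3LYP-D3(BJ)/def2-SVP, 10.2 kcal/mol at B3LYP-D3(BJ)/6-31G(d), 19.4 kcal/mol at B3LYP-D3(BJ)/def2-TZVP, 10.4 kcal/mol at PBE0-D3(BJ)/def2-SVP and 20.9 kcal/mol at ωB97M-V/def2-TZVP. Set against the geometry's own level, in electronic energy in the gas phase, the change from B3LYP-D3(BJ)/def2-SVP to B3LYP-D3(BJ)/6-31G(d)//B3LYP-D3(BJ)/def2-SVP moves the barrier, counted from the separated molecules, by 0.0 kcal/mol, which counts as about the same. What about a switch of functional? In electronic energy in the gas phase, the change from B3LYP-D3(BJ)/def2-SVP to PBE0-D3(BJ)/def2-SVP//B3LYP-D3(BJ)/def2-SVP moves the barrier, counted from the separated molecules, by 0.2 kcal/mol, which counts as about the same. And the remaining comparison? In electronic energy in the gas phase, the change from B3LYP-D3(BJ)/def2-SVP to B3LYP-D3(BJ)/def2-TZVP//B3LYP-D3(BJ)/def2-SVP raises the barrier, counted from the separated molecules, by 9.2 kcal/mol.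

What does a continuum medium do to the climb? Going from the gas phase to a conductor-like polarizable continuum model of toluene at B3LYP-D3(BJ)/def2-SVP, in electronic energy, raises the barrier, counted from the separated molecules, by 2.5 kcal/mol. Then, going from the gas phase to the SMD (solvation model based on density) continuum model of toluene at B3LYP-D3(BJ)/def2-SVP, in electronic energy, raises the barrier, counted from the separated molecules, by 3.3 kcal/mol. Next, going from the gas phase to a conductor-like polarizable continuum model of acetonitrile at B3LYP-D3(BJ)/def2-SVP, in electronic energy, raises the barrier, counted from the separated molecules, by 4.8 kcal/mol. Finally, going from the gas phase to the SMD (solvation model based on density) continuum model of acetonitrile at B3LYP-D3(BJ)/def2-SVP, in electronic energy, raises the barrier, counted from the separated molecules, by 5.0 kcal/mol.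

Where does the step lead? The step brings a -41.7 kcal/mol reaction energy in electronic energy between the minima at the two ends of the path at ωB97M-V/def2-TZVP//B3LYP-D3(BJ)/def2-SVP in the gas phase. The geometry's own level has a -49.3 kcal/mol reaction energy in electronic energy between the minima at the two ends of the path at B3LYP-D3(BJ)/def2-SVP in the gas phase. The calculation also holds a -51.5 kcal/mol reaction energy in electronic energy between the separate, relaxed molecules of the two sides at ωB97M-V/def2-TZVP//B3LYP-D3(BJ)/def2-SVP in the gas phase. The blind forecast of -30.0 kcal/mol for the reaction energy in electronic energy between the separate, relaxed molecules of the two sides at ωB97M-V/def2-TZVP//B3LYP-D3(BJ)/def2-SVP in the gas phase came out 21.5 kcal/mol too high.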